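The groups at the reacting atoms can be read straight from the drawn reaction, `CCc1cccc([C:3]#[N+:5][S-:2])c1.[CH:6]#[CH:1]>>CCc1cccc(-[c:3]2[n:5][s:2][cH:1][cH:6]2)c1`. As drawn, from left to right, this step is a 1,3-dipolar cycloaddition of a nitrile sulfide to an alkyne.

The nitrile sulfide carries a chain of three atoms, C3, N5 and S2, and a benzene ring sits directly on C3. C3 is triply bonded to N5, which bears a formal positive charge. N5 is singly bonded to S2, which bears a formal negative charge. Neither N5 nor S2 carries a substituent. The benzene ring has one further group, an ethyl group, placed meta to the ring carbon that bears C3; this group is attached to none of the reacting atoms. The partner is ethyne, with C6 triply bonded to C1. Each of these carbons bears one hydrogen and no substituent, and the drawing gives the two ends the same groups.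

Two bonds form between the molecules: C3-C6 joins the carbon end of the chain to one ethyne carbon, and S2-C1 joins the sulfur end to the other. C3-N5 and C6-C1, both drawn as triple bonds in the reactants, stand as ring bonds in the product. The formal charges on N5 and S2 are absent from the product, and the nitrogen-sulfur bond is present on both sides of the arrow. New in the product is a five-membered ring, an isothiazole. In that ring C3 bears the ethyl-substituted benzene ring, C6 and C1 each bear one hydrogen, and N5 and S2 bear no substituent.

Electronic energies in the gas phase, barriers from the separated molecules; both levels on geometries from B3LYP-D3(BJ)/def2-SVP. -1.5 kcal/mol: by so much this step's barrier moves from M06-2X/def2-TZVP, 11.8 kcal/mol, to ωB97M-V/def2-TZVP, 10.3 kcal/mol. For that change the class's median is -1.8 kcal/mol over 298 steps computed alike; eight of ten lie between -2.5 kcal/mol and -1.2 kcal/mol; this step lies inside that span. A next step of this class computed alike: its barrier at M06-2X/def2-TZVP plus the class's median, give or take 0.7 kcal/mol, is what to expect at ωB97M-V/def2-TZVP: it held in eight of ten or more of these steps. Tried on this step: 10.0 kcal/mol expected, 10.3 kcal/mol found at ωB97M-V/def2-TZVP: off by 0.3 kcal/mol, inside the allowance.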